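Reaction as drawn: `CS[C@H]1[C@@H](C)[C@@H:3]2[C:2](=O)[O:5][C@H:9]1[CH:1]=[CH:8]2>>O=[C:2]=[O:5].CS[C@H]1[C@@H](C)[CH:3]=[CH:8][CH:1]=[CH:9]1`. C9 carries O5 and one hydrogen, and its neighbouring ring carbon bears a methylthio group. C3 carries the carbonyl carbon C2 and one hydrogen, and its neighbouring ring carbon bears a methyl group. Those two substituted carbons are bonded to each other, forming one link between C3 and C9. Another link runs through the alkene: C8 sits on C3, C1 sits on C9, and C1 and C8 share the only carbon-carbon double bond in the reactant. The third link is the lactone unit: C2 holds a carbonyl oxygen and a single bond to O5, and O5 is bonded to C9. Loss of carbon dioxide breaks two bonds in one step, C3-C2 and C9-O5. C2 leaves with both its oxygens, and O5-C2 rises to a double bond. C3-C8 and C1-C9 each rise to a double bond, and C8-C1 drops to a single bond. The remaining product is a six-membered carbon ring with two double bonds. C3 and C9 each now bear two ring carbons and one hydrogen.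

The numbers of 42 reactions of our own computing, each, as drawn, a retro-Diels-Alder loss of carbon dioxide from the bicyclic adduct of a 2-pyrone and an alkene, stand together on a card (a summary in numbers, counted over reactions of one class) of this reaction's class; all of them start from the adduct of a 2-pyrone and a 1,2-disubstituted alkene. The setting: electronic energy, ωB97M-V/def2-TZVP//B3LYP-D3(BJ)/def2-SVP, the gas phase; a barrier is measured from the minimum at the reactant end of the path. The barriers on the card centre on a median of 38.3 kcal/mol and, for eight of ten, stay between 35.5 kcal/mol and 39.2 kcal/mol. With each member left out in turn, the median of the others misses its barrier by 1.2 kcal/mol on the mean and comes within two kcal/mol for 76% of them. Without this reaction in the count the card's median, its estimate, is 38.3 kcal/mol. The barrier that the calculation finds for this reaction is 37.3 kcal/mol. This barrier lies inside the span in which eight of ten of the card's barriers lie. By 1.0 kcal/mol the estimate is too high: a miss about as large as the card's mean error, 1.2 kcal/mol. At the saddle point, C3-C2 spans 1.77 Å to 1.89 Å over the card's middle eight tenths, is estimated at 1.79 Å and calculated at 1.76 Å; C9-O5 spans 2.08 Å to 2.22 Å over the card's middle eight tenths, is estimated at 2.18 Å and calculated at 2.22 Å.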